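`C/[N+:3]([CH2-:8])=[CH:7]\C#N.C[CH:4]=[CH2:6]>>C[N:3]1[CH2:8][C@@H:4](C)[CH2:6][C@@H:7]1C#N`

`C/[N+:3]([CH2-:8])=[CH:7]\C#N.COC[CH:4]=[CH2:6]>>COC[C@@H:4]1[CH2:8][N:3](C)[C@@H:7](C#N)[CH2:6]1`

The pair shown is made of two reactions of a single class: from left to right as drawn, a 1,3-dipolar cycloaddition of an azomethine ylide to an alkene each time.

The one change between the two structures is the group on C4: a methyl group in the methyl member, a methoxymethyl group in the methoxymethyl member. On the left-hand side of each reaction stand two separate molecules. One is the azomethine ylide, with a formal positive charge on N3, a formal negative charge on the methylene carbon C8, and a double bond from N3 to C7, the carbon that bears the cyano group. The other is the alkene, with its double bond between C4 and the terminal carbon C6. On the right-hand side stands one neutral molecule, a saturated five-membered ring of N3, C8, C4, C6 and C7. In both reactions the right-hand side has two bonds that the left-hand side has not: C7-C6 and C8-C4. C6-C4 drops to a single bond, and the double bond between the nitrogen and the cyano-bearing carbon is drawn single on the right; no bond breaks, and the formal charges are gone. The changed group is bonded directly to C4, an alkene carbon on the left and a ring carbon on the right, and so stands on an atom of the new bond C8-C4. The oxygen of the methoxymethyl group lies further off, separated from C4 by that group's methylene carbon.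

Reaction energies are ranked with their signs, the more negative being the lower, and not ranked at 1.0 kcal/mol or less apart; either member's reaction energy is a difference between the separate, relaxed molecules of the two sides: right-hand side less left-hand side; the structures of reactants and products were optimised once, at B3LYP-D3(BJ)/def2-SVP, and their harmonic frequencies come from that level too; what is compared throughout is the reaction energy at B3LYP-D3(BJ)/def2-SVP in the gas phase; in the free energies the temperature is 298.15 K and each molecule is an ideal gas at 1 atm; two molecules end as one in both reactions: translation and rotation are given up for vibration, a loss of entropy that the free energy counts and the electronic energy does not.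

Taken in electronic energy, the reaction energy is -56.7 kcal/mol in the methyl member's case and -59.9 kcal/mol in the methoxymethyl member's; the two differ by 3.2 kcal/mol, with the methoxymethyl member the lower.

The reaction energies in free energy are -39.3 kcal/mol (the methyl member) and -41.1 kcal/mol (the methoxymethyl member); the two differ by 1.8 kcal/mol, with the methoxymethyl member the lower.

Run the methoxymethyl member's reaction forwards and the methyl member's backwards, on paper: the energy of that exchange is the methoxymethyl member's reaction energy less the methyl member's.

The step from electronic energy to free energy changes the reaction energy of the methyl member by +17.4 kcal/mol and that of the methoxymethyl member by +18.8 kcal/mol; the difference between the two changes by 1.4 kcal/mol, from -3.2 kcal/mol to -1.8 kcal/mol.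

Within the class (381 counted pairs from 354 reactions), by size, reaction energies shift by 18.6 kcal/mol in the median and differences change by 0.5 kcal/mol; eight in ten differences change by no more than 1.0 kcal/mol; of 298 pairs with a lower member in electronic energy, that member is still the lower in free energy in 278, the other one in none, and the call is too close in 20; this pair is part of that count.

If the pair is a new one of this class, estimate the difference in free energy by the one in electronic energy; eight times out of ten the two lie within 1.0 kcal/mol; the ranking is kept in 278 of 298 ranked pairs; one reaction energy alone shifts by 18.6 kcal/mol in the median, at least double the 0.5 kcal/mol of a difference; agreement between the two settings is counted; the accuracy of the harmonic treatment is a separate matter.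

This pair's own difference changes by 1.4 kcal/mol between the two settings, outside the rule's 1.0 kcal/mol; the ranking is the same both times: the methoxymethyl member lies lower in electronic energy and in free energy.

How often such an estimate holds was counted on some computed cases of the class; for further cases it may hold less often.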